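Notes to self on this one. Start at the reactant end of the path, with the molecule as drawn: `[CH2:2]=[C:1](COC)[CH2:9][O:3][C:6](C)=[S:8]`. C1 carries three things: a methoxymethyl group, a double bond to the terminal methylene C2, and a single bond to the methylene C9. C9 is bonded to O3, and O3 to C6. C6 bears a methyl group and is double-bonded to S8. So S8 and C2 are the two ends of a chain of six atoms: S8, C6, O3, C9, C1, C2.

The step as drawn: `COC[C:1](=[CH2:2])[CH2:9][O:3][C:6](C)=[S:8]>>COC[C:1]([CH2:2][S:8][C:6](C)=[O:3])=[CH2:9]`. As drawn, from left to right, this step is a [3,3] rearrangement of an O-allylic thiono compound to the S-allylic thiolo compound, drawn as one step.

Reading the two sides against each other, S8-C2 forms and O3-C9 breaks. That is one bond made and one cut. Around them the drawing moves the double bonds: C6-O3 rises to a double bond and S8-C6 drops to a single bond; C9-C1 rises to a double bond and C1-C2 drops to a single bond. The methyl group on C6 and the methoxymethyl group on C1 stay where they are. On the right-hand side, C2 is the carbon tied to S8, and C9 is the new terminal methylene. In the calculation the reacting atoms form a ring of six atoms at the transition state, a chair.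

Two conventions for what comes next. Unless something else is named, an energy here is an electronic energy at B3LYP-D3(BJ)/def2-SVP in the gas phase and a barrier is counted from the minimum at the reactant end of the path. The bond orders are of Wiberg's kind, in the IAO basis.

The atoms to watch are S8 and C2 on one side, O3 and C9 on the other. At 3% of the stretch of the path in which the bonds change, the electronic energy at B3LYP-D3(BJ)/def2-SVP in the gas phase is 18.1 kcal/mol above the minimum at the reactant end of the path, with S8-C2 at 2.85 Å (bond order 0.05), O3-C9 at 1.48 Å (0.86).

Where does the transition state lie? The transition state is reached at 38% of the stretch of the path in which the bonds change. What does that make it, going by the two bonds themselves? Early or late is judged here by the bond orders: on average the two forming and breaking bonds have come 41% of their way at the transition state (early under 40%, late over 60%), which makes it central; the place on the way, in per cent of the stretch, is a second measure. How high does it stand? The calculation finds a 29.3 kcal/mol barrier above the minimum at the reactant end of the path, in electronic energy at B3LYP-D3(BJ)/def2-SVP in the gas phase. Beside that comes a 34.4 kcal/mol barrier above the minimum at the reactant end of the path, in electronic energy at ωB97M-V/def2-TZVP//B3LYP-D3(BJ)/def2-SVP in the gas phase. The path has a single stage.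

Next stop, S8-C2 and O3-C9 once more. At 51% of the stretch of the path in which the bonds change, the electronic energy at B3LYP-D3(BJ)/def2-SVP in the gas phase is 27.3 kcal/mol above the minimum at the reactant end of the path, with S8-C2 at 2.48 Å (bond order 0.47), O3-C9 at 2.06 Å (0.24). The point at 51% of that stretch is not the path's end: its energy stands 38.4 kcal/mol above the minimum at the product end of the path. The step as a whole has a reaction energy of -11.1 kcal/mol between the minima at the two ends of the path, in electronic energy at B3LYP-D3(BJ)/def2-SVP in the gas phase.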